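`CC(C)(C)[N:3]=[N+:9]=[N-:1].C/[CH:2]=[CH:6]/C`

Start with the ring of five atoms in which the bonds change: N3, N9 and N1 from the azide, C6 and C2 from the alkene. Here is the whole reaction, with those atoms labelled: `CC(C)(C)[N:3]=[N+:9]=[N-:1].C/[CH:2]=[CH:6]/C>>CC(C)(C)[N:3]1[N:9]=[N:1][C@@H:6](C)[C@@H:2]1C`. The step drawn here, read from left to right, is a 1,3-dipolar cycloaddition of an azide to an alkene.

Take the azide, `CC(C)(C)[N:3]=[N+:9]=[N-:1]`, and read it with me. Its three nitrogens form an unbranched chain. N3 carries the tert-butyl group, N9 in the middle has a formal plus charge, and N1 at the end of the chain has a formal minus charge. Now take the partner, `C/[CH:2]=[CH:6]/C`. C2 and C6 are joined by a double bond, and each of them carries one methyl group.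

Then look at the right-hand side of the reaction. The product, `CC(C)(C)[N:3]1[N:9]=[N:1][C@@H:6](C)[C@@H:2]1C`, has a five-membered ring, with three nitrogens in a row and two carbons closing the loop. N3 still carries the tert-butyl group, and C2 and C6 still carry their methyl groups. The drawing has a double bond between N9 and N1, and you will find no formal charges left on the nitrogens.

Compare the two sides and you can say what must change. Two bonds form. N3-C2 is a new bond from the nitrogen with the tert-butyl group to one alkene carbon, and N1-C6 is a new bond from the end of the chain to the other alkene carbon. C2-C6 drops to a single bond. N3-N9 drops to a single bond as well.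

Two conventions go with everything from here on. Here the level is B3LYP-D3(BJ)/def2-SVP in the gas phase, energies are told in electronic energy and a barrier is measured from the complex of the two partners, save where something else is named. Bond orders are Wiberg bond orders in the IAO basis and charges are IAO charges.

Where does the transition state lie? The transition state is reached at 45% of the stretch of the path in which the bonds change. How far have the two forming bonds come at that point? At the transition state the two forming bonds stand, on average, at 36% of their change in bond order; under 40% counts as early and over 60% as late, so it is early; the per cent of the stretch measures something else, the place on the way. How high is it? The calculation gives a barrier of 20.1 kcal/mol at B3LYP-D3(BJ)/def2-SVP in the gas phase, in electronic energy, above the complex of the two partners. Beside it stands a barrier of 25.3 kcal/mol at ωB97M-V/def2-TZVP//B3LYP-D3(BJ)/def2-SVP in the gas phase, in electronic energy, above the complex of the two partners.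

Along the path the bonds change in one stage. Turn now to the new bonds N3-C2 and N1-C6. At 51% of the stretch of the path in which the bonds change, the electronic energy at B3LYP-D3(BJ)/def2-SVP in the gas phase is 19.7 kcal/mol above the complex of the two partners, with N3-C2 at 2.12 Å (bond order 0.38), N1-C6 at 2.01 Å (0.47).

Move on along the path, and stay with N3-C2 and N1-C6. At 99% of that stretch the energy is -10.1 kcal/mol, with N3-C2 at 1.63 Å (bond order 0.88), N1-C6 at 1.53 Å (0.95). From the point at 99% of that stretch the energy has 11.1 kcal/mol yet to fall to the minimum at the product end of the path. The step has a reaction energy of -21.2 kcal/mol at B3LYP-D3(BJ)/def2-SVP in the gas phase, in electronic energy, between the minima at the two ends of the path.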